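Question: for the rearrangement `CCC/[CH:6]=[CH:9]/[CH2:5][O:4][CH:7]=[CH2:2]>>CCC[C@@H:6]([CH2:2][CH:7]=[O:4])[CH:9]=[CH2:5]`, state which bonds change, where on the path the transition state lies, in which order the bonds change, and how high the barrier is.

Answer. One bond has to be made and one has to be broken. C2-C6 forms. O4-C5 breaks. The reactant `CCC/[CH:6]=[CH:9]/[CH2:5][O:4][CH:7]=[CH2:2]` is a chain in which O4 links two unsaturated pieces. On one side of the oxygen stands the vinyl group, C7 joined to the terminal methylene C2 by a double bond. On the other side stands the methylene C5, then the double bond between C9 and C6, and C6 carries the propyl chain. The product `CCC[C@@H:6]([CH2:2][CH:7]=[O:4])[CH:9]=[CH2:5]` has the aldehyde group at C7 and a terminal vinyl group made of C9 and C5, and C6 is now a stereocentre with four different neighbours.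

The remaining four bonds of the reacting set change only their order. C7-O4 rises to a double bond. C5-C9 rises to a double bond. C2-C7 drops to a single bond. C9-C6 drops to a single bond. Counting round from C2 through C7, O4, C5 and C9 to C6 gives the six reacting atoms, and at the transition state they form a ring of six atoms, which the optimised structure has in the boat shape.

Three things are open. Where on the path does the transition state lie? Do the carbon-carbon bond and the carbon-oxygen bond change together or one after the other? How high is the barrier?

Two conventions are needed for the walk along the path. For the energies, energies are given in electronic energy at B3LYP-D3(BJ)/def2-SVP in the gas phase, unless something else is named, and a barrier is counted from the minimum at the reactant end of the path. For the bonds, bond orders are Wiberg bond orders in the IAO basis and charges are IAO charges.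

Start at the reactant end and look at the distance between the two carbon termini and at the ether bond that links the allyl piece to the oxygen. In the calculation, at 1% of the stretch of the path in which the bonds change the electronic energy at B3LYP-D3(BJ)/def2-SVP in the gas phase is 16.6 kcal/mol above the minimum at the reactant end of the path, with C2-C6 at 2.74 Å (bond order 0.03), O4-C5 at 1.49 Å (0.86).

Next comes the location of the saddle point. On this scale the transition state lies at 42% of the stretch of the path in which the bonds change. The same two bonds are the ones to watch there, and at 42% of the stretch of the path in which the bonds change the electronic energy at B3LYP-D3(BJ)/def2-SVP in the gas phase is 31.0 kcal/mol above the minimum at the reactant end of the path, with C2-C6 at 2.43 Å (bond order 0.29), O4-C5 at 2.00 Å (0.36). As for the character of this structure, judged by how far the bond changes have come, the transition state is central.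

Beyond the saddle point the thing to look at is how much is left of the old carbon-oxygen link and how much of the new carbon-carbon link is in place. On the product side, at 75% of the stretch of the path in which the bonds change the electronic energy at B3LYP-D3(BJ)/def2-SVP in the gas phase is 20.5 kcal/mol above the minimum at the reactant end of the path, with C2-C6 at 2.05 Å (bond order 0.68), O4-C5 at 2.32 Å (0.08).

Now the question of order. Each bond has a point at which its change is midway, and these two points can be set side by side: O4-C5 is half changed at 35% of the stretch of the path in which the bonds change, and C2-C6 is half changed at 58% of that stretch. The computed sequence is stated directly: along the path C2-C6 lags behind O4-C5. On the form of the profile, the path runs in one stage.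

Last, the height. The path's own top corresponds to a barrier in electronic energy above the minimum at the reactant end of the path at B3LYP-D3(BJ)/def2-SVP in the gas phase that comes to 31.0 kcal/mol. A single-point energy on the same geometries yields a barrier in electronic energy above the minimum at the reactant end of the path at ωB97M-V/def2-TZVP//B3LYP-D3(BJ)/def2-SVP in the gas phase that comes to 36.9 kcal/mol.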